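On the board we have `CCC[CH2:8][OH:7].Fc1cccc([N:1]=[CH2:6])c1>>CCC[CH:8]=[O:7].Fc1cccc([NH:1][CH3:6])c1`, and the bonds we must make are H8-C6 and H7-N1, the ones we must break H8-C8 and O7-H7. H8 leaves C8, the carbon that carries O7, and lands on C6, the methylene end of the imine. H7 leaves O7 and lands on N1, the nitrogen that carries the fluorinated ring. Along the way, C8-O7 rises to a double bond and C6-N1 drops to a single bond. The propyl chain on C8 and the ring on N1 carry none of the bonds we have named.

The step drawn here, read from left to right, is an uncatalysed transfer of two hydrogens from an alcohol to an imine.

We have one saddle point for this step, and it was optimised, like the minima on both sides, at B3LYP-D3(BJ)/def2-SVP. Every other level here is a single point on those geometries. So what is open? What does each of these levels do to the barrier, counted against the geometry's own level? How high does the barrier then stand at each one? And what does the reaction energy come to?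

We fix our setting before we write any energy down. The setting, unless another is named: electronic energy, B3LYP-D3(BJ)/def2-SVP, the gas phase, with a barrier measured from the separated molecules.

We start with the level whose name differs from the geometry's own in the basis set alone. In the calculation, going from B3LYP-D3(BJ)/def2-SVP to B3LYP-D3(BJ)/6-31G(d)//B3LYP-D3(BJ)/def2-SVP, in electronic energy in the gas phase, raises the barrier, counted from the separated molecules, by 2.4 kcal/mol. The next level keeps that basis set and carries another functional. Here the calculation has it that going from B3LYP-D3(BJ)/def2-SVP to M06-2X/6-31G(d)//B3LYP-D3(BJ)/def2-SVP, in electronic energy in the gas phase, raises the barrier, counted from the separated molecules, by 8.2 kcal/mol. Now we take a level with a functional and a basis set of its own. For this one, as computed, going from B3LYP-D3(BJ)/def2-SVP to ωB97X-D/6-311+G(d,p)//B3LYP-D3(BJ)/def2-SVP, in electronic energy in the gas phase, raises the barrier, counted from the separated molecules, by 8.3 kcal/mol.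

Now the barriers themselves, in the same order. Our starting entry, from the geometry's own level, is a 14.4 kcal/mol barrier in electronic energy above the separated molecules at B3LYP-D3(BJ)/def2-SVP in the gas phase. Under it we write a 16.8 kcal/mol barrier in electronic energy above the separated molecules at B3LYP-D3(BJ)/6-31G(d)//B3LYP-D3(BJ)/def2-SVP in the gas phase. The third line on the board carries a 22.6 kcal/mol barrier in electronic energy above the separated molecules at M06-2X/6-31G(d)//B3LYP-D3(BJ)/def2-SVP in the gas phase. The fourth line carries a 22.7 kcal/mol barrier in electronic energy above the separated molecules at ωB97X-D/6-311+G(d,p)//B3LYP-D3(BJ)/def2-SVP in the gas phase.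

That leaves the two ends of the path, the alcohol and imine on one side, the aldehyde and amine on the other. What separates them at each level? The calculation arrives at a reaction energy that comes to -15.9 kcal/mol in electronic energy between the separate, relaxed molecules of the two sides at B3LYP-D3(BJ)/def2-SVP in the gas phase. Under it goes a reaction energy that comes to -14.8 kcal/mol in electronic energy between the separate, relaxed molecules of the two sides at B3LYP-D3(BJ)/6-31G(d)//B3LYP-D3(BJ)/def2-SVP in the gas phase. The third line carries a reaction energy that comes to -13.8 kcal/mol in electronic energy between the separate, relaxed molecules of the two sides at M06-2X/6-31G(d)//B3LYP-D3(BJ)/def2-SVP in the gas phase. The fourth line carries a reaction energy that comes to -14.3 kcal/mol in electronic energy between the separate, relaxed molecules of the two sides at ωB97X-D/6-311+G(d,p)//B3LYP-D3(BJ)/def2-SVP in the gas phase.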